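`C/[CH:6]=[C:5](/C)N[C:7](O)=[O:8]`

On the alkene carbon C5 of `C/[CH:6]=[C:5](/C)N[C:7](=[O:8])O` sit a methyl group and a nitrogen, and on its partner C6 sit a methyl group and one hydrogen. That nitrogen also bears the carbonyl carbon C7, which carries a hydroxyl group and the doubly bonded O8. The step as drawn is `C/[CH:6]=[C:5](/C)N[C:7](O)=[O:8]>>C[CH:6]1[O:8][C:7]2(O)N[C:5]21C`. The steps classed with this one are steps that start from one molecule, taken from a public data set and computed anew; they share one pattern of bonds with it: a carbon-carbon bond forms, a carbon-oxygen bond forms, a carbon-carbon double bond becomes a single bond and a carbon-oxygen double bond becomes a single bond. Of a structure only the changing bonds, and which of them have an atom in common, decide on membership; 9 non-hydrogen atoms is the largest member's size. The reactant is a carbamic acid with an alkenyl group on its nitrogen, and its two double bonds, C5-C6 and C7-O8, are linked through that nitrogen, which holds C5 and C7 one atom apart. Two bonds form between these double bonds: C7-C5 joins the two carbons flanking the nitrogen, and C6-O8 joins the other alkene carbon to the carbonyl oxygen. C5-C6 drops to a single bond, and C7-O8 drops to a single bond. The product `C[CH:6]1[O:8][C:7]2(O)N[C:5]12C` is a fused bicycle, in which a three-membered ring of C5, C7 and the nitrogen shares the new C7-C5 bond with a four-membered ring of C5, C6, O8 and C7. C7 now bears the nitrogen, the hydroxyl group, O8 and C5, while C5 bears the nitrogen, a methyl group, C6 and C7. Geometries from B3LYP-D3(BJ)/def2-SVP; on them electronic energies in the gas phase, barriers from the minimum at the reactant end of the path. From B3LYP/def2-SVP to B3LYP-D3(BJ)/def2-SVP this step's barrier goes from 93.7 kcal/mol to 93.6 kcal/mol: by -0.1 kcal/mol. Eight of ten of the 118 steps of its class computed alike show a move between -0.9 kcal/mol and +0.4 kcal/mol, with a median of -0.4 kcal/mol: this step lies inside that span. A small median move, -0.4 kcal/mol: the allowance is what to mind; for a next step of this class computed alike, add the class's median to its barrier at B3LYP/def2-SVP and allow 0.8 kcal/mol either way for the barrier at B3LYP-D3(BJ)/def2-SVP: it held in eight of ten or more of these steps. Taken as it is, this step's barrier at B3LYP/def2-SVP misses the one at B3LYP-D3(BJ)/def2-SVP by 0.1 kcal/mol; the class's median added gives a sum of 93.3 kcal/mol, 0.3 kcal/mol away: within the allowance; here the barrier at B3LYP/def2-SVP taken as it is lies nearer than the sum. This step belongs to the 118 steps counted.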